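Notes to self, for when I come back to this step. Start with the drawing of `[CH2:9]=[CH:5][CH2:6][O:8][CH-:3][c:2]1ccc(C#N)cc1`. C3 carries the formal negative charge. It also carries one hydrogen, the ring carbon C2 and the oxygen O8. The benzene ring has a cyano group on the carbon opposite C2. Past O8 comes the allyl chain: C6 is the methylene on oxygen, C5 the middle carbon, and C9 the terminal methylene, double-bonded to C5.

Now the drawing of `[CH2:6]=[CH:5][CH2:9][C@H:3]([O-:8])[c:2]1ccc(C#N)cc1`. C3 still holds its hydrogen, C2 and O8, and it is now bonded to C9 as well. The negative charge stands on O8. C6 has become the terminal methylene. So C9-C3 forms and C6-O8 breaks in the same step, while C5-C6 rises to a double bond and C9-C5 drops to a single bond. The allyl chain ends up on C3, attached through the opposite end.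

The saddle point and the minima on both sides were optimised at B3LYP-D3(BJ)/def2-SVP, in the gas phase. Every other level here is a single point on those structures. How high is the barrier at each level? How far does each number stand from the one at the geometry's own level? And what does the reaction energy come to at each?

Bookkeeping: barriers are counted from the reactant at its lowest located minimum; unless something else is named they are given in electronic energy, in the gas phase, at B3LYP-D3(BJ)/def2-SVP. The saddle point of this step lies at a 9.1 kcal/mol barrier in electronic energy above the reactant at its lowest located minimum at B3LYP-D3(BJ)/def2-SVP in the gas phase. Next comes a 9.9 kcal/mol barrier in electronic energy above the reactant at its lowest located minimum at B3LYP/6-31G(d)//B3LYP-D3(BJ)/def2-SVP in the gas phase. Another single point brings a 16.3 kcal/mol barrier in electronic energy above the reactant at its lowest located minimum at M06-2X/6-31G(d)//B3LYP-D3(BJ)/def2-SVP in the gas phase. The last single point, with the basis set changed, brings a 16.0 kcal/mol barrier in electronic energy above the reactant at its lowest located minimum at M06-2X/def2-TZVP//B3LYP-D3(BJ)/def2-SVP in the gas phase.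

Now the two ends of the step. For reactant and product the calculation has a reaction energy in electronic energy between the separate, relaxed molecules of the two sides at B3LYP-D3(BJ)/def2-SVP in the gas phase that comes to -9.3 kcal/mol. Next stands a reaction energy in electronic energy between the separate, relaxed molecules of the two sides at B3LYP/6-31G(d)//B3LYP-D3(BJ)/def2-SVP in the gas phase that comes to -10.9 kcal/mol. Then there is a reaction energy in electronic energy between the separate, relaxed molecules of the two sides at M06-2X/6-31G(d)//B3LYP-D3(BJ)/def2-SVP in the gas phase that comes to -10.1 kcal/mol. The last entry is a reaction energy in electronic energy between the separate, relaxed molecules of the two sides at M06-2X/def2-TZVP//B3LYP-D3(BJ)/def2-SVP in the gas phase that comes to -11.0 kcal/mol.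

Back to the barrier, with each single point set against the geometry's own level, in the same order. Going from B3LYP-D3(BJ)/def2-SVP to B3LYP/6-31G(d)//B3LYP-D3(BJ)/def2-SVP, in electronic energy in the gas phase, moves the barrier, counted from the reactant at its lowest located minimum, by 0.8 kcal/mol, which counts as about the same. Next, going from B3LYP-D3(BJ)/def2-SVP to M06-2X/6-31G(d)//B3LYP-D3(BJ)/def2-SVP, in electronic energy in the gas phase, raises the barrier, counted from the reactant at its lowest located minimum, by 7.2 kcal/mol. And for the last single point, going from B3LYP-D3(BJ)/def2-SVP to M06-2X/def2-TZVP//B3LYP-D3(BJ)/def2-SVP, in electronic energy in the gas phase, raises the barrier, counted from the reactant at its lowest located minimum, by 6.9 kcal/mol.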